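The ethoxycarbonyl member: `CC[N:6]=[N+:8]=[N-:7].CCOC(=O)C[C:5]#[CH:3]>>CCOC(=O)C[c:5]1[n:7][n:8][n:6](CC)[cH:3]1`. The 1,3-dioxolan-2-yl member: `CC[N:6]=[N+:8]=[N-:7].C1COC(C[C:5]#[CH:3])O1>>CC[n:6]1[n:8][n:7][c:5](CC2OCCO2)[cH:3]1`. Taken from left to right as drawn, the one reaction is a 1,3-dipolar cycloaddition of an azide to an alkyne and so is the other.

Same in the ethoxycarbonyl member and the 1,3-dioxolan-2-yl member: the left-hand side holds two molecules, ethyl azide and a terminal alkyne. In the azide, N6 bears the ethyl group, N8 stands in the middle and N7 at the end of the chain. In the alkyne, C3 bears the hydrogen and C5 bears a methylene carbon. The right-hand side holds one molecule, a triazole, whose ring of five atoms runs N6, N8, N7, C5, C3 and back to N6. New on the right-hand side are N6-C3 and N7-C5: two bonds that join the azide's ends to the alkyne's carbons and close the ring. Gone are the C3-C5 triple bond and the N6-N8 and N8-N7 double bonds of the azide; these three atom pairs stay bonded, now as ring bonds. Now the one change of group. In the ethoxycarbonyl member the methylene carbon bears an ethoxycarbonyl group, an ethyl ester; in the 1,3-dioxolan-2-yl member it bears a 1,3-dioxolan-2-yl group, a ring of five atoms joined through the carbon between its two oxygens. On both sides of each reaction the methylene carbon stands between that group and C5, and none of the group's own bonds changes.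

A reaction energy is, for both members, the difference between the separate, relaxed molecules of the two sides, left-hand side subtracted from right-hand side; two reaction energies within 1.0 kcal/mol of each other are too close to call; otherwise the more negative one is named as the lower; only the medium changes; the reaction energies stay electronic and at B3LYP-D3(BJ)/def2-SVP; the four numbers rest on the structures optimised in the gas phase. The reaction energies in the gas phase are -78.4 kcal/mol (the ethoxycarbonyl member) and -76.8 kcal/mol (the 1,3-dioxolan-2-yl member): the ethoxycarbonyl member is lower in reaction energy by 1.6 kcal/mol. The ethoxycarbonyl member has a reaction energy of -78.1 kcal/mol in a conductor-like polarizable continuum model of toluene, the 1,3-dioxolan-2-yl member one of -77.1 kcal/mol: too close to call, the difference being 1.0 kcal/mol. Run the 1,3-dioxolan-2-yl member's reaction forwards and the ethoxycarbonyl member's backwards, on paper: the energy of that exchange is the 1,3-dioxolan-2-yl member's reaction energy less the ethoxycarbonyl member's. The step from the gas phase to the conductor-like model of toluene changes the reaction energy of the ethoxycarbonyl member by +0.3 kcal/mol and that of the 1,3-dioxolan-2-yl member by -0.3 kcal/mol; the difference was +1.6 kcal/mol and becomes +1.0 kcal/mol: a change of 0.6 kcal/mol. For 420 pairs from 327 reactions of the class, the median shift of a reaction energy is 0.6 kcal/mol in size, the median change of a difference 0.2 kcal/mol; eight in ten differences change by 0.6 kcal/mol or less; ranking is possible in the gas phase for 264 pairs: in the conductor-like model of toluene the ranking comes out the same in 237, opposite in none, too close to call in 27; this pair is part of that count. On a further pair from this class, carry the difference in the gas phase over unchanged; eight times out of ten the difference in the conductor-like model of toluene lies within 0.6 kcal/mol of that; of the 264 ranked pairs the ranking survives in 237; one reaction energy alone shifts by 0.6 kcal/mol in the median, at least double the 0.2 kcal/mol of a difference; whether the continuum model is right in itself, these counts do not say. Held against that rule, this pair's difference changes by 0.6 kcal/mol, within the rule's 0.6 kcal/mol; and a ranking is possible in the gas phase (the ethoxycarbonyl member lower) but not in the conductor-like model of toluene.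

How often such an estimate holds was counted on some computed cases of the class; for further cases it may hold less often.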